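The question is which bonds have to be made and broken in `C[N:6]=[N+:1]=[N-:4].C[C:5]#[C:9]c1ncco1>>C[n:6]1[n:1][n:4][c:9](-c2ncco2)[c:5]1C`, and what barrier this step has.

As drawn, from left to right, this step is a 1,3-dipolar cycloaddition of an azide to an alkyne.

N6-C5 and N4-C9 have to be made, and the drawing marks no bond as broken. The azide `C[N:6]=[N+:1]=[N-:4]` is a chain of three nitrogens: N6 bears a methyl group, the central N1 carries the formal positive charge, and the terminal N4 carries the formal negative charge. The alkyne `C[C:5]#[C:9]c1ncco1` has its triple bond between C5 and C9. C5 bears a methyl group, and C9 is joined to the ring carbon that stands between the oxygen and the nitrogen of a five-membered oxazole ring. What is new in the product `C[c:5]1[c:9](-c2ncco2)[n:4][n:1][n:6]1C` is a five-membered triazole ring of N6, N1, N4, C9 and C5, closed by N6-C5 and N4-C9 and free of formal charges. In it N6 and C5 each bear a methyl group, and C9 bears the oxazole ring.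

Gas phase, electronic energies, barriers from the complex of the two partners; the geometries come from B3LYP-D3(BJ)/def2-SVP.

This step's barrier reads 21.7 kcal/mol at B3LYP-D3(BJ)/def2-SVP and 24.7 kcal/mol at ωB97M-V/def2-TZVP, a move by +3.0 kcal/mol.

In its class 93 steps are computed alike, median move +3.9 kcal/mol; eight of ten are found in the span from +3.0 kcal/mol to +5.0 kcal/mol: this step lies at the lower edge of that span.

The ωB97M-V/def2-TZVP barrier of a next step computed alike is estimated from its B3LYP-D3(BJ)/def2-SVP barrier by adding the class's median, and 1.1 kcal/mol is the allowance: no fewer than eight of ten counted steps lay within the allowance.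

This step's own barriers, 21.7 kcal/mol at B3LYP-D3(BJ)/def2-SVP and 24.7 kcal/mol at ωB97M-V/def2-TZVP, differ by 3.0 kcal/mol; the sum comes to 25.6 kcal/mol with the median, 0.9 kcal/mol away: within the allowance.

The 93 steps counted include this step.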